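Look at the left side of `CCS[C@H]1C[C@@H:8]2[CH:9]=[CH:6][C@H:5]1[N:3]=[N:2]2>>CCS[C@H]1C[CH:8]=[CH:9][CH:6]=[CH:5]1.[N:2]#[N:3]`. C5 and C8 are the two carbons that hold the nitrogen bridge, with N3 on C5 and N2 on C8. Next to C5 stands the ring carbon that carries the ethylthio group, and next to C8 stands the ring methylene. C5 is also bonded to C6, and C8 to C9, the two carbons of the alkene. Now read across the arrow. C8-N2 and N3-C5 break, and the two nitrogens leave as dinitrogen. C6-C9 drops to a single bond, while C8-C9 and C5-C6 each rise to a double bond and N2-N3 rises to a triple bond. What stays behind is a six-membered carbon ring that carries the ethylthio group.

The step drawn here, read from left to right, is a retro-Diels-Alder loss of dinitrogen from the bridged adduct of an azine and an alkene or allene.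

So what does it cost to reach the saddle point on this path? And when somebody quotes "the barrier", which number do they mean? Let us fix our starting convention: unless something else is named, barriers are counted from the reactant at its lowest located minimum and given in electronic energy, in the gas phase, at ωB97M-V/def2-TZVP//B3LYP-D3(BJ)/def2-SVP. On that convention, the calculation gives a barrier that comes to 10.8 kcal/mol in electronic energy above the reactant at its lowest located minimum at ωB97M-V/def2-TZVP//B3LYP-D3(BJ)/def2-SVP in the gas phase.

Now walk with me through the kinds of energy, one at a time. Bring in the zero-point energy, and you have a barrier that comes to 8.8 kcal/mol in electronic energy with zero-point energy above the reactant at its lowest located minimum at ωB97M-V/def2-TZVP//B3LYP-D3(BJ)/def2-SVP in the gas phase. What happens when you move on to enthalpy? You arrive at a barrier that comes to 9.0 kcal/mol in enthalpy above the reactant at its lowest located minimum at ωB97M-V/def2-TZVP//B3LYP-D3(BJ)/def2-SVP in the gas phase. And free energy, with every vibration treated as harmonic? Here you meet a barrier that comes to 8.3 kcal/mol in free energy (harmonic, 1 atm) above the reactant at its lowest located minimum at ωB97M-V/def2-TZVP//B3LYP-D3(BJ)/def2-SVP in the gas phase.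

What about the soft vibrations? The treatment of low modes after Grimme gives each vibration an entropy between that of a harmonic oscillator and that of a free rotor, the softer the vibration the closer to the rotor, while zero-point energy and enthalpy stay harmonic. With that treatment, the saddle point sits at a barrier that comes to 8.5 kcal/mol in free energy (low modes after Grimme, 1 atm) above the reactant at its lowest located minimum at ωB97M-V/def2-TZVP//B3LYP-D3(BJ)/def2-SVP in the gas phase.

One choice remains for you, the standard state. Take the harmonic free energy at the other standard state, and the calculation has a barrier that comes to 8.3 kcal/mol in free energy (harmonic, 1 M) above the reactant at its lowest located minimum at ωB97M-V/def2-TZVP//B3LYP-D3(BJ)/def2-SVP in the gas phase. Use the treatment after Grimme at that same standard state, and you find a barrier that comes to 8.5 kcal/mol in free energy (low modes after Grimme, 1 M) above the reactant at its lowest located minimum at ωB97M-V/def2-TZVP//B3LYP-D3(BJ)/def2-SVP in the gas phase.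

Where does the step lead? It has a reaction energy of -39.9 kcal/mol in electronic energy between the minima at the two ends of the path at ωB97M-V/def2-TZVP//B3LYP-D3(BJ)/def2-SVP in the gas phase. It also shows a reaction energy of -37.7 kcal/mol in electronic energy between the minima at the two ends of the path at B3LYP-D3(BJ)/def2-SVP in the gas phase.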